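`CCOC(=O)c1cccc([C:3]2=[CH:1][C:8](=[O:9])[C:6](=[O:4])[O:5]2)c1`

C3 is the ring carbon that carries the aryl group, a benzene ring with an ethyl ester group in the meta position. C3 also bears the ring oxygen O5 and is joined by a double bond to C1, which holds the one ring hydrogen. Next to C1 stands C8, a ketone carbon with its oxygen O9, and next to C8 stands C6, a carbonyl carbon with its oxygen O4, which is also bonded to O5. The ring atoms are C3, C1, C8, C6 and O5, so the ring is five-membered, and its two carbonyl groups are adjacent. The step as drawn is `CCOC(=O)c1cccc([C:3]2=[CH:1][C:8](=[O:9])[C:6](=[O:4])[O:5]2)c1>>CCOC(=O)c1cccc([C:3]([CH:1]=[C:8]=[O:9])=[O:5])c1.[C-:6]#[O+:4]`.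

Reading across the arrow, the ring is gone and one molecule has become two. C6 has lost both of its ring neighbours: O5-C6 breaks and C6-C8 breaks, and these are the two bonds that break. C6 and O4 remain as a separate molecule, carbon monoxide, drawn with a formal minus charge on carbon and a formal plus charge on oxygen, and C6-O4 rises to a triple bond. O5 stays on C3, and O5-C3 rises to a double bond, so C3 is now a ketone carbon attached to the aryl group. C1-C3 drops to a single bond, and C8-C1 rises to a double bond. C8 now has two double bonds, one to C1 and one to O9, which makes the chain end a ketene unit. C1 keeps its hydrogen, and the aryl ring and the ethyl ester group stand unchanged on the right-hand side. The drawn structures show no bond between atoms that were unbonded in the reactant.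

No structure was relaxed in a solvent: each number there rests on single points at the gas-phase geometries and is set against the gas phase; energies are electronic, at B3LYP-D3(BJ)/def2-SVP, the barrier counted from the minimum at the reactant end of the path; 0.5 kcal/mol or less counts as about the same. For this ring opening the calculation finds a barrier of 27.9 kcal/mol in the gas phase. In acetonitrile the conductor-like model raises the barrier by 3.4 kcal/mol and SMD raises it by 4.7 kcal/mol. In toluene the conductor-like model raises the barrier by 1.8 kcal/mol and SMD raises it by 3.0 kcal/mol. In the conductor-like model the barrier comes out 1.6 kcal/mol higher in acetonitrile than in toluene. The charges are IAO charges. The labelled atoms are the ring atoms C1, C3, C6, C8 and O5 and the carbonyl oxygens O4 and O9, and at them O5-C6 and C6-C8 break, O5-C3 and C8-C1 rise to double bonds, C6-O4 rises to a triple bond and C1-C3 drops to a single bond. At the transition state the labelled atoms bear about as much charge, signs aside, as at the reactant end of the path. Take 100 steps computed alike whose labelled atoms bear about as much charge, signs aside, at the transition state: acetonitrile in the conductor-like model lowers the barrier in 46 of them, leaves it about the same in 36 and raises it in 18; this step is among the 18 with the higher barrier; in SMD acetonitrile raises this step's barrier.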